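`O=c1o[cH:6][c:5](-c2ccccc2)[cH:4][cH:7]1.FC(F)[C:2]#[CH:9]>>O=C1O[C@@H:6]2[C:5](c3ccccc3)=[CH:4][C@H:7]1[CH:9]=[C:2]2C(F)F`

`O=c1o[cH:6][c:5](-c2ccccc2)[cH:4][cH:7]1.[CH:9]#[CH:2]>>O=C1O[C@H:6]2[C:5](c3ccccc3)=[CH:4][C@@H:7]1[CH:9]=[CH:2]2`

The pair shown is made of two reactions of a single class: from left to right as drawn, a Diels-Alder reaction of a 2-pyrone with an alkyne each time.

One substituent on C2 separates the two reactions: the difluoromethyl member has a difluoromethyl group there, the hydrogen member a hydrogen atom. Left-hand side, each member: two molecules. One is the pyrone they share, a six-membered ring of the ring oxygen, the carbonyl carbon, C7, C4, C5 and C6, with a phenyl group on C5. The other is an alkyne, C2 and C9 joined by a triple bond, with C9 the terminal carbon. Right-hand side, each member: one molecule, a bicyclic lactone.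

Two bonds form, C7-C9 and C6-C2, the same pair in both members. No link between two atoms is gone; what disappears is multiple bonding. In the pyrone as drawn, C5-C6 and C7-C4 are double bonds; each drops to a single bond, and C4-C5 rises to a double bond. C9-C2, triple on the left-hand side, is double on the right-hand side. C6 and C7 are now bridgeheads, linked by three bridges: the lactone's oxygen and carbonyl carbon, C5 and C4, C2 and C9.

The changed group sits directly on C2, an atom whose bonds change. On the left-hand side C2 is an alkyne carbon; on the right-hand side it is an alkene carbon bonded to the bridgehead C6.

A difference of 1.0 kcal/mol or less is too close to call; above that, the lower reaction energy is the more negative or less positive one; one definition serves both members: right-hand side less left-hand side, taken between the separate, relaxed molecules of the two sides; neither kind of energy has structures of its own: structures and harmonic frequencies are those of B3LYP-D3(BJ)/def2-SVP; neither the level nor the medium changes: each number is a reaction energy at B3LYP-D3(BJ)/def2-SVP in the gas phase; in the zero-point-corrected energy each molecule's electronic energy is raised by the zero-point energy of its harmonic vibrations.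

The difluoromethyl member's reaction energy in electronic energy amounts to -45.0 kcal/mol, the hydrogen member's to -40.3 kcal/mol, so that the difluoromethyl member lies 4.7 kcal/mol lower.

The difluoromethyl member has a reaction energy of -40.7 kcal/mol in the zero-point-corrected energy, the hydrogen member one of -35.3 kcal/mol; the two differ by 5.4 kcal/mol, with the difluoromethyl member the lower.

The hydrogen member's reaction energy less the difluoromethyl member's equals the energy of an exchange on paper, in which the hydrogen member's reaction runs forwards and the difluoromethyl member's backwards.

As the kind of energy changes, the difluoromethyl member's reaction energy shifts by +4.3 kcal/mol, the hydrogen member's by +5.0 kcal/mol; that takes the difference from +4.7 kcal/mol to +5.4 kcal/mol: a change of 0.7 kcal/mol.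

The count for this class covers 533 pairs built from 315 reactions: this change of the kind of energy shifts a reaction energy by 4.2 kcal/mol and the difference within a pair by 0.2 kcal/mol, median sizes; in eight pairs out of ten the difference changes by at most 0.6 kcal/mol; for the 414 pairs that can be ranked in electronic energy, the ranking in the zero-point-corrected energy is the same in 393, reversed in none and too close to call in 21; this pair is part of that count.

If the pair is a new one of this class, carry the difference in electronic energy over unchanged; eight times out of ten the difference in the zero-point-corrected energy lies within 0.6 kcal/mol of that; the lower member stays the lower in 393 of 414 pairs that can be ranked; one reaction energy alone shifts by 4.2 kcal/mol in the median, at least double the 0.2 kcal/mol of a difference; the 0.6 kcal/mol reflects how the differences scatter, not how accurate the harmonic treatment is.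

This pair: a change of 0.7 kcal/mol in the difference, outside the 0.6 kcal/mol that covers eight pairs in ten; the difluoromethyl member stays the lower member, in electronic energy and in the zero-point-corrected energy.

How often such an estimate holds was counted on some computed cases of the class; for further cases it may hold less often.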